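`C[O:4][c:9]1ccc[cH:5][c:1]1-[c:8]1[n:3]2c(n[n:7]1)sc(/C=C/c1ccco1)[n:6]2`

The bond to watch is C1-C8, the single bond joining the two halves of this molecule.

`C[O:4][c:9]1ccc[cH:5][c:1]1-[c:8]1[n:3]2c(n[n:7]1)sc(/C=C/c1ccco1)[n:6]2`

On the C1 side there is a six-membered benzene ring. On the C8 side there is a five-membered ring holding three nitrogens, with N3 and N7 as the two neighbours of C8. That ring shares the bond from N3 to its carbon neighbour with a second five-membered ring, which holds a sulfur atom and N6, and N6 is bonded directly to N3. From the carbon next to N6, a two-carbon chain with a double bond leads out to a furan ring, at the opposite end of the molecule from the benzene ring.

No bond forms or breaks: this is a biaryl-type turn through the plane. Next to the axis, N3 belongs to a fused ring, N7 is bare, C9 bears a methoxy group and C5 bears a hydrogen.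

The drawing gives the connections and leaves the shape open, and I have several questions for it. How far does the benzene ring sit out of the plane of the fused rings at the start, and does it reach that plane exactly on the way across? Which atoms pass which? How near does O4 come to N7, and does H5 reach N6 on the other edge? Does the angle at C8 open up to make room, and does C1-C8 stretch? Are the two ends level, and what does the crossing cost?

Shape first, following the turn from one end to the other. At the start the twist about C1-C8 is about 45°, at the saddle point 0°, at the end about 45°. At the saddle point C9 faces N7 and C5 faces N3. At the saddle point the dihedral angle C9-C1-C8-N3 comes to 180°.

Now the two edges of the crossing, taking the methoxy edge first. O4···N7 at 2.68 Å is the closest contact on its side at the saddle point. H5···N6 closes to 2.24 Å at the saddle point.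

Next, the frame that carries the two rings. At the start the angle C1-C8-N3 is 124°, at the saddle point 125°, at the end 124°. C1-C8 stays at 1.47 Å throughout.

Energies come last, starting with the terms they are given in. Energies are electronic, for the gas phase, and a barrier counts from the starting minimum. OrbMol v2, a neural network potential taught on ωB97M-V/def2-TZVPD results, gave the structures and energies; only one starting conformer was followed. 0.0 kcal/mol parts the two ends, which count as level. The crossing costs a 1.2 kcal/mol barrier. The other way through the plane, with C9 facing N3, was not computed.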